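Student: How close can someone get to the transition state of this double hydrogen shift with nothing but the drawn structures?

Let us begin with what the forecaster could see, and what not. It had the reactant `C[C:4](C(=O)N[CH:1](N)[OH:5])=[O:7]` and the product `C[CH:4](C(=O)N[C:1](N)=[O:5])[OH:7]`, the list of bonds that change, and the method that was going to be applied. It had no energy, no length and no bond order from the calculation.

The drawing alone tells a good deal. C1 carries H1, an amino group and the hydroxyl oxygen O5, which bears H5. C4 is a ketone carbon, doubly bonded to O7, with a methyl group on one side and an amide carbonyl on the other. The amide nitrogen is attached to C1, and this links the two reacting ends within one molecule. In the step, C1-H1 breaks and C4-H1 forms. On the oxygen side, O5-H5 breaks and O7-H5 forms. As drawn, C1-O5 rises to a double bond, and C4-O7 drops to a single bond. The reacting atoms C1, H1, C4, O7, H5 and O5 form a ring of six atoms at the transition state.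

From there the forecaster reasoned as follows. It pictured H1 leaving as a hydride while H5 travels as a proton. The forecaster argued that the amino group and O5 should make H1 easier to give up, and that the neighbouring amide carbonyl should make C4 ready to accept it. Both effects were expected to bring the barrier down relative to an unactivated transfer of this kind. The forecaster thought that reorganising two strong bonds at once in a ring tied by a rigid amide bridge would still carry a cost of its own. For the proton, the forecaster expected a position roughly between the two oxygens, a little closer to O5, with both distances to oxygen stretched beyond a normal bond. The geometry as a whole was guessed to be central.

Now to the optimised structures, starting with the proton. Its old bond begins with O5-H5 at 0.97 Å at the reactant end of the path, and the saddle point has O5-H5 at 1.11 Å at the transition state. On this distance, the forecast of 1.15 Å for O5-H5 is 0.04 Å longer than the calculated value and counts as a hit. The new bond of the same hydrogen shows O7-H5 at 1.34 Å, on its way to O7-H5 at 0.98 Å at the product end of the path. The blind forecast of 1.30 Å for O7-H5 at the transition state is 0.04 Å shorter than the calculated value and counts as a hit. The other hydrogen sits between its two carbons, with C1-H1 at 1.42 Å and C4-H1 at 1.38 Å. The vibration that carries the molecule over the top has a single imaginary frequency of 1398i cm-1.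

How far have the bonds come by then? A word on definitions is needed here: bond orders are Wiberg bond orders in the IAO basis and charges are IAO charges, at B3LYP-D3(BJ)/def2-SVP. For the pair of bonds at carbon, C1-H1 has covered 54% of the way to its product bond order at the transition state, and C4-H1 has covered 50% of the way to its product bond order. For the pair at oxygen, O5-H5 has covered 37% of the way to its product bond order, and O7-H5 has covered 37% of the way to its product bond order. Over the whole set, on average the four forming and breaking bonds stand at 44% of their change in bond order. As to where the saddle point lies along the path, the blind forecast that the transition state would be central holds: the transition state is central.

What remains is the height of the climb. The convention comes ahead of the number: what follows is electronic energy at M06-2X/def2-TZVP on geometries from B3LYP-D3(BJ)/def2-SVP in the gas phase wherever nothing else is named, with each barrier counted from the minimum at the reactant end of the path. Across the whole step the calculation finds a -21.0 kcal/mol reaction energy in electronic energy between the minima at the two ends of the path at M06-2X/def2-TZVP//B3LYP-D3(BJ)/def2-SVP in the gas phase. To reach the six-atom ring, the molecule has to surmount a barrier in electronic energy above the minimum at the reactant end of the path at M06-2X/def2-TZVP//B3LYP-D3(BJ)/def2-SVP in the gas phase that comes to 39.3 kcal/mol. Regarding that height, the blind forecast of 36.0 kcal/mol for the barrier in electronic energy above the minimum at the reactant end of the path at M06-2X/def2-TZVP//B3LYP-D3(BJ)/def2-SVP in the gas phase lies 3.3 kcal/mol under the calculated value.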